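`C[C@H:3]1[CH:1]=[C:5](c2ccco2)[CH2:4][S:6]1(=O)=O`

Two bonds have to be broken, C3-S6 and C4-S6, and both of them end at the same sulfur atom, S6. No bond forms between atoms that are unbonded in the reactant; the other changes are changes of bond order within the carbon skeleton. C3-C1 rises to a double bond. C5-C4 rises to a double bond. C1-C5 drops to a single bond. The whole reaction is written `C[C@H:3]1[CH:1]=[C:5](c2ccco2)[CH2:4][S:6]1(=O)=O>>C/[CH:3]=[CH:1]/[C:5](c1ccco1)=[CH2:4].O=[S:6]=O`.

The reactant, `C[C@H]1C=C(c2ccco2)CS1(=O)=O`, is a five-membered ring of four carbon atoms and one sulfur atom. In its labelled form, `C[C@H:3]1[CH:1]=[C:5](c2ccco2)[CH2:4][S:6]1(=O)=O`, the ring runs from S6 to C3, on to C1, C5 and C4, and back to S6. S6 carries two oxygen atoms, each drawn with a double bond. C3 is a saturated stereogenic carbon that bears a methyl group and one hydrogen. C1 bears one hydrogen. C5 bears a furan ring, attached through the furan carbon next to the furan oxygen. C4 is a methylene group.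

The sulfur atom leaves with its two oxygen atoms as sulfur dioxide, `O=S=O`. The carbon skeleton remains as the open-chain product `C=C(/C=C/C)c1ccco1`, labelled `C/[CH:3]=[CH:1]/[C:5](c1ccco1)=[CH2:4]`, in which the four labelled carbons run in the order C3, C1, C5, C4. The methyl group stays on C3, which now bears one hydrogen and is no longer a stereogenic centre. The double bond at C3 is drawn in the (E) form, with the methyl group on C3 and C5 on C1 on opposite sides. The furan ring stays on C5, an inner carbon of the chain, and C4 is the methylene end.

A card of this reaction's class is counted over 36 reactions that we have computed ourselves, each with a path that joins its two ends; each is, as drawn, a cheletropic loss of sulfur dioxide from a 3-sulfolene to a diene; all of them are computed here along the path that forms the new stereogenic double bond in the (E) form, start from a 3-sulfolene with groups at position 2 or 5 and at position 3 or 4, and vary in the group on a double-bond carbon of 3-sulfolene, with a fixed methyl group on the saturated ring carbon on the far side of the double bond. The level is ωB97M-V/def2-TZVP//B3LYP-D3(BJ)/def2-SVP in the gas phase, the energies are electronic, and a barrier counts from the minimum at the reactant end of the path. From 31.3 kcal/mol to 33.3 kcal/mol run the middle eight tenths of the card's barriers; the median of all is 32.4 kcal/mol. The card's test on itself: each member is left out in turn and given the median of the others; the mean absolute error is 0.7 kcal/mol, and 97% of the estimates lie within two kcal/mol. For this reaction the estimate, the median of the other members, is 32.5 kcal/mol. The barrier from the calculation itself is 31.9 kcal/mol. Against the card's middle eight tenths this barrier lies inside the span. The estimate missed by 0.6 kcal/mol, too high; that is about as large as the card's mean error of 0.7 kcal/mol. At the saddle point, for C3-S6 the card's middle eight tenths run from 2.42 Å to 2.48 Å, the card's estimate is 2.45 Å, the calculated length 2.48 Å; for C4-S6 the card's middle eight tenths run from 2.10 Å to 2.20 Å, the card's estimate is 2.14 Å, the calculated length 2.07 Å. Judged by how far the bond changes have come, the transition state is central.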